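Which number is "the barrier" of this step, when the same saddle point can be quoted in several ways?

Begin with the bonds. In `CC[N:9]=[N+:3]=[N-:4].CCS(=O)(=O)[C:7]#[N:1]>>CCS(=O)(=O)[c:7]1[n:9](CC)[n:3][n:4][n:1]1` two bonds form: N9-C7 and N4-N1. No bond is drawn as breaking. N9 is the azide nitrogen that carries the ethyl group, and N4 is the terminal nitrogen of the azide. C7 is the carbon of the cyano group, bonded to the sulfur of the ethylsulfonyl group, and N1 is the nitrogen of that cyano group. The product carries a five-membered ring of four nitrogens and one carbon, and the ethylsulfonyl group stays on that carbon.

As drawn, from left to right, this step is a 1,3-dipolar cycloaddition of an organic azide to a nitrile.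

Two molecules have to meet here and pass a saddle point on the way to the ring. How high does that saddle point lie? Does the figure stay put when the kind of energy changes? And where does the count begin?

To have one footing, energies are given in electronic energy at ωB97M-V/def2-TZVP//B3LYP-D3(BJ)/def2-SVP in the gas phase, unless something else is named, and a barrier is counted from the separated molecules. On that footing the step has a 13.4 kcal/mol barrier in electronic energy above the separated molecules at ωB97M-V/def2-TZVP//B3LYP-D3(BJ)/def2-SVP in the gas phase.

Now take the kinds of energy one at a time, keeping the same starting point. The vibrations come in with the next kind. Zero-point energy is the energy of vibration that a molecule retains even in its lowest vibrational state. Once it enters, the step has a 14.5 kcal/mol barrier in electronic energy with zero-point energy above the separated molecules at ωB97M-V/def2-TZVP//B3LYP-D3(BJ)/def2-SVP in the gas phase. Enthalpy comes next, with a 14.0 kcal/mol barrier in enthalpy above the separated molecules at ωB97M-V/def2-TZVP//B3LYP-D3(BJ)/def2-SVP in the gas phase. Free energy brings a 27.7 kcal/mol barrier in free energy (harmonic, 1 atm) above the separated molecules at ωB97M-V/def2-TZVP//B3LYP-D3(BJ)/def2-SVP in the gas phase. Grimme's treatment of the low modes brings a 28.2 kcal/mol barrier in free energy (low modes after Grimme, 1 atm) above the separated molecules at ωB97M-V/def2-TZVP//B3LYP-D3(BJ)/def2-SVP in the gas phase. The standard state remains to be changed. The harmonic treatment then gives a 25.8 kcal/mol barrier in free energy (harmonic, 1 M) above the separated molecules at ωB97M-V/def2-TZVP//B3LYP-D3(BJ)/def2-SVP in the gas phase, and the treatment after Grimme gives a 26.3 kcal/mol barrier in free energy (low modes after Grimme, 1 M) above the separated molecules at ωB97M-V/def2-TZVP//B3LYP-D3(BJ)/def2-SVP in the gas phase.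

Now move the starting point. The two partners can meet and form a complex, and the count can begin at that minimum. From this new zero, the step shows an 18.8 kcal/mol barrier in electronic energy above the complex of the two partners at ωB97M-V/def2-TZVP//B3LYP-D3(BJ)/def2-SVP in the gas phase. Free energy here gives a 21.5 kcal/mol barrier in free energy (harmonic, 1 atm) above the complex of the two partners at ωB97M-V/def2-TZVP//B3LYP-D3(BJ)/def2-SVP in the gas phase. The other standard state gives a 21.5 kcal/mol barrier in free energy (harmonic, 1 M) above the complex of the two partners at ωB97M-V/def2-TZVP//B3LYP-D3(BJ)/def2-SVP in the gas phase.

How far apart do the two zeros lie? Counted from the complex of the two partners the barrier in electronic energy at B3LYP-D3(BJ)/def2-SVP in the gas phase is 9.7 kcal/mol higher than counted from the separated molecules. One caution: in a basis of this size each partner borrows the other's basis functions once the two are close, which lowers the complex and the transition state by a few kcal/mol against the separated molecules (basis-set superposition).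

Where does the step lead, once the ring has closed?

The path shows a reaction energy in electronic energy between the minima at the two ends of the path at B3LYP-D3(BJ)/def2-SVP in the gas phase that comes to -35.7 kcal/mol. The step has a reaction energy in electronic energy between the minima at the two ends of the path at ωB97M-V/def2-TZVP//B3LYP-D3(BJ)/def2-SVP in the gas phase that comes to -38.1 kcal/mol.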